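`C[Si](C)(C)O/[CH:9]=[CH:5]/[CH2:6][B:4](C)C`

B4-C9 is the new bond you have to make. B4-C6 is the bond that breaks. You can read both off the labelled reaction: `C[Si](C)(C)O/[CH:9]=[CH:5]/[CH2:6][B:4](C)C>>C[Si](C)(C)O[C@H:9]([B:4](C)C)[CH:5]=[CH2:6]`. As drawn, from left to right, this step is a 1,3-borotropic shift of an allylboron compound. Let us take the reactant apart. What is it? A chain of three carbons, C6, C5 and C9, with a boron atom at one end and an oxygen at the other. C6 is a methylene carbon, and it carries B4. B4 bears two methyl groups as well, which gives boron three carbon neighbours in the reactant. C5 and C9 share the double bond of the chain, and each of them carries one hydrogen. C9 also carries the oxygen of a trimethylsilyloxy group, and as drawn, that oxygen and C6 stand trans across the double bond. Where does boron have to go? To the other end of the chain: B4-C6 breaks and B4-C9 forms. What happens to the carbon-carbon bonds between those two ends? C5-C9 drops to a single bond, and C6-C5 rises to a double bond. The two methyl groups stay on boron, and the oxygen stays on C9, with its silicon and that atom's three methyl groups. What is new in the product? C9 now bears boron, oxygen, hydrogen and C5, four different neighbours, and it is drawn as a stereocentre with one defined configuration, while C5 and C6 form a vinyl group. Barriers from the reactant at its lowest located minimum, in electronic energy, in the gas phase, on geometries optimised at B3LYP-D3(BJ)/def2-SVP. The barrier of this step: 14.6 kcal/mol at M06-2X/def2-TZVP; 15.5 kcal/mol at ωB97M-V/def2-TZVP; the move, +0.9 kcal/mol. Over 131 steps of the class, computed alike, that change has a median of +1.5 kcal/mol; its middle eight tenths run from +1.2 kcal/mol to +1.8 kcal/mol: this step lies under the lower end of that span. Add the class's median to a barrier at M06-2X/def2-TZVP: in eight of ten or more of these steps the sum lay within 0.3 kcal/mol of the barrier at ωB97M-V/def2-TZVP; on a next step of the class allow for as much. For this step the sum is 16.1 kcal/mol and the barrier at ωB97M-V/def2-TZVP 15.5 kcal/mol: 0.6 kcal/mol apart, outside the allowance; taken as it is, the barrier at M06-2X/def2-TZVP misses that at ωB97M-V/def2-TZVP by 0.9 kcal/mol; this step is one of the 131 steps counted.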